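Which bonds are made and broken in the step `[CH:1]#[N+:9][S-:4].c1csc([CH:5]=[O:7])c1>>c1csc([C@H:5]2[S:4][N:9]=[CH:1][O:7]2)c1`, and what barrier does the calculation give for it?

The step drawn here, read from left to right, is a 1,3-dipolar cycloaddition of a nitrile sulfide to a carbonyl group.

C1-O7 and S4-C5 have to be made, and what gives way is one bond each of two multiple bonds: the triple bond C1-N9 becomes a double bond, and the double bond O7-C5 drops to a single bond. One reactant is the nitrile sulfide: C1 carries one hydrogen and is triply bonded to N9, and N9 is singly bonded to S4, with a formal positive charge on N9 and a formal negative charge on S4. The other reactant is an aldehyde of thiophene: C5 is the carbonyl carbon, with one hydrogen, the double bond to O7, and a single bond to the ring carbon next to the thiophene sulfur. The product holds a five-membered ring of two carbons, one oxygen, one sulfur and one nitrogen, and it carries no formal charges. C5 there is a stereocentre, drawn in one configuration, bonded to S4, O7, the thiophene ring and its hydrogen.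

The level is B3LYP-D3(BJ)/def2-SVP throughout, and the kind of energy is electronic; the geometries are those optimised in the gas phase, and a solvent model enters by single-point energies on them; a barrier is counted from the separated molecules. The barrier of this step is 4.2 kcal/mol in the gas phase, 6.1 kcal/mol in a conductor-like polarizable continuum model of toluene; that makes a shift of +1.9 kcal/mol. Looking at all 52 counted steps of this class, the median shift of the barrier is +1.9 kcal/mol; eight of ten lie between +1.2 kcal/mol and +2.7 kcal/mol; this step belongs to those counted and lies within that span. Where a further step of this class comes in, the class's rule gives that step's barrier in the conductor-like model of toluene as the one in the gas phase plus 1.9 kcal/mol, in most cases within 0.8 kcal/mol, the farthest that the span runs from its median; what the margin covers is the shift's spread among the counted steps, not a model's error. For the step at hand, 4.2 kcal/mol plus 1.9 kcal/mol gives 6.1 kcal/mol, the very value computed in the conductor-like model of toluene, to the tenth; with nothing added the gap would be 1.9 kcal/mol.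

How often such an estimate holds was counted on some computed cases of the class; for further cases it may hold less often.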